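The question is how high the barrier of the step `CC/[CH:2]=[NH+:8]\[CH-:5]C.C[CH2:3]C>>CC[CH2:2][NH:8][CH:5](C)[CH:3](C)C` stands, and how far that number differs from level to level.

Two bonds have to be made, C5-C3 and C2-H3, and one has to be broken, C3-H3. C2-N8 drops to a single bond. The central carbon of the alkane, C3, gives up H3 to C2 and binds to C5 in the same step. The formal charges on N8 and C5 are gone in the product, a neutral molecule in which N8 keeps its hydrogen. At the saddle point the reacting atoms form a ring of five atoms. That saddle point and the minima on both sides were optimised at B3LYP-D3(BJ)/def2-SVP in the gas phase, and every other level in this answer is a single point on those geometries.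

How high is the barrier at the geometry's own level? What do the single points give for the same saddle point? By how much does each differ from the geometry's own level?

Unless something else is named, an energy here is an electronic energy at B3LYP-D3(BJ)/def2-SVP in the gas phase, and a barrier is counted from the separated molecules. For this step the calculation arrives at a barrier in electronic energy above the separated molecules at B3LYP-D3(BJ)/def2-SVP in the gas phase that comes to 31.6 kcal/mol. The next level has the same basis set, with the dispersion term removed, and it gives a barrier in electronic energy above the separated molecules at B3LYP/def2-SVP//B3LYP-D3(BJ)/def2-SVP in the gas phase that comes to 39.5 kcal/mol. The last single point has another functional and another basis set. There the step has a barrier in electronic energy above the separated molecules at ωB97M-V/def2-TZVP//B3LYP-D3(BJ)/def2-SVP in the gas phase that comes to 34.7 kcal/mol.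

Now the shifts, in the same order of levels. The dispersion term comes in this way: at B3LYP-D3(BJ)/def2-SVP, in electronic energy, the D3(BJ) dispersion term lowers the barrier, counted from the separated molecules, by 8.0 kcal/mol. The remaining shift belongs to the last single point: set against B3LYP-D3(BJ)/def2-SVP, ωB97M-V/def2-TZVP//B3LYP-D3(BJ)/def2-SVP raises the barrier, counted from the separated molecules, by 3.2 kcal/mol, both in electronic energy in the gas phase.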